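`CC(=O)/[CH:1]=[N+:4](/C)[O-:6].C[C:3]#[C:9]Br`

On the nitrone, C1 carries an acetyl group and one hydrogen, N4 carries a methyl group, and O6 is bonded to N4; on the alkyne, C3 carries a methyl group and C9 a bromine atom: `CC(=O)/[CH:1]=[N+:4](/C)[O-:6].C[C:3]#[C:9]Br>>CC(=O)[C@H:1]1[N:4](C)[O:6][C:9](Br)=[C:3]1C`.

The step drawn here, read from left to right, is a 1,3-dipolar cycloaddition of a nitrone to an alkyne.

In the nitrone the reacting atoms run in a chain from C1 through N4 to O6. C1 and N4 are joined by a double bond, N4 bears a formal positive charge and O6 a formal negative charge. As drawn, the acetyl group on C1 and the methyl group on N4 stand on opposite sides of the C1-N4 double bond, which places O6 on the same side as the acetyl group. The alkyne contributes two reacting atoms, C3 and C9, joined by a triple bond, and its two ends differ in what they carry. Two bonds form, one at each end of the nitrone's chain: C1-C3 joins the acetyl-bearing carbon to the methyl-bearing carbon of the alkyne, and O6-C9 joins the oxygen to the bromine-bearing carbon. In the same step C1-N4 drops to a single bond and C3-C9 becomes a double bond. The product is a neutral ring through C1, C3, C9, O6 and N4, in which C1 is a stereocentre and the bromine atom and the methyl group stand on the two carbons of the ring's double bond. At the saddle point the reacting atoms form a ring of five atoms, and the carbonyl of the acetyl group is turned s-trans to the C1-N4 double bond.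

B3LYP-D3(BJ)/def2-SVP, gas phase, for energies, geometries and harmonic frequencies alike; in this class two molecules meet at the saddle point, and both barriers count from the separated molecules. Added here is the change in zero-point energy, the energy that a molecule's vibrations keep even at absolute zero. 8.7 kcal/mol in electronic energy, 9.6 kcal/mol with zero-point energy: a correction of +0.9 kcal/mol. In the 203 reactions counted for this class the median correction is +1.1 kcal/mol, four in five from +0.8 kcal/mol to +1.4 kcal/mol. What to try on a further reaction of the class: add 1.1 kcal/mol, allow a margin of 0.3 kcal/mol; at least four cases in five stayed inside that. For this reaction the sum is 9.8 kcal/mol, the computed barrier 9.6 kcal/mol: a gap of 0.2 kcal/mol, inside the margin.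

How often such an estimate holds was counted on some computed cases of the class; for further cases it may hold less often.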